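`C[N+:5]([B-:8](F)(F)[CH2:2][C:3](c1cccc(C#N)c1)=[CH2:9])=[CH2:6]>>C[N:5]([B:8](F)F)[CH2:6][CH2:9][C:3](c1cccc(C#N)c1)=[CH2:2]`

`CC(=O)OC[C:3](=[CH2:9])[CH2:2][B-:8](F)(F)[N+:5](C)=[CH2:6]>>CC(=O)OC[C:3]([CH2:9][CH2:6][N:5](C)[B:8](F)F)=[CH2:2]`

Each of the two reactions drawn here, read from left to right, is a transfer of the allyl group from boron to the imine carbon within the adduct of an allylborane with an imine, over a ring of six, giving an aminoborane.

The single change between the two structures lies on C3: the 3-cyanophenyl member carries a benzene ring there, with a cyano group meta to the point of attachment, and the acetoxymethyl member carries a methylene group bonded to the ester oxygen of an acetate. Every other atom is the same in the two reactants. In each, N5 bears a methyl group, a double bond to the methylene carbon C6 and a formal positive charge. N5 is bonded to B8, which bears a formal negative charge and two fluorine atoms. The methylene carbon C2 links B8 to C3, and C3 is double-bonded to the terminal methylene carbon C9. In both reactions, the C9-C6 bond forms and the C2-B8 bond breaks. In the same step, C9-C3 drops to a single bond, C3-C2 rises to a double bond, and N5-C6 drops to a single bond. The varied group stands on C3, an atom in neither the forming bond nor the breaking one; C3 is next to both, through its bonds to C2 and C9. Each product is a neutral aminoborane: N5 bears the methyl group and is bonded to B8, which keeps both fluorine atoms, and to C6. A chain runs from C6 through C9 to C3, which holds the varied group and a double bond to the terminal carbon C2.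

The numbers compared are barriers at B3LYP-D3(BJ)/def2-SVP in the gas phase; two barriers that lie 1.0 kcal/mol or less apart count as too close to call; each structure is optimised at B3LYP-D3(BJ)/def2-SVP, and the harmonic frequencies are computed on it at the same level; a barrier means, for both members, the height above the reactant at its lowest located minimum; the free energies are for 298.15 K, each molecule taken as an ideal gas at 1 atm.

For the 3-cyanophenyl member the barrier in electronic energy is 4.7 kcal/mol, for the acetoxymethyl member it is 6.4 kcal/mol; between the two lies a gap of 1.7 kcal/mol, the 3-cyanophenyl member being the lower.

The 3-cyanophenyl member's barrier stands at 6.4 kcal/mol and the acetoxymethyl member's at 7.5 kcal/mol in free energy: the two lie 1.1 kcal/mol apart, and the 3-cyanophenyl member has the lower barrier.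

The change from electronic energy to free energy moves the 3-cyanophenyl member's barrier by +1.7 kcal/mol and the acetoxymethyl member's by +1.1 kcal/mol; with its sign, as the acetoxymethyl member's barrier less the 3-cyanophenyl member's, the gap reads +1.7 kcal/mol and then +1.1 kcal/mol: a move of 0.6 kcal/mol.

With 182 pairs of 134 reactions of this class counted, barriers move by 1.6 kcal/mol in the median, gaps by 0.3 kcal/mol, each taken without its sign; in eight of ten pairs the gap moves by 0.6 kcal/mol at most; where the gap is called in electronic energy, in 117 pairs, the order holds in free energy in 106, turns in none and is too close to call in 11; this pair is one of those counted.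

Turning to a further pair of the class, the gap in free energy is estimated as the gap in electronic energy, plus or minus 0.6 kcal/mol in eight cases of ten; the barriers themselves move at least twice as far: 1.6 kcal/mol in the median against 0.3 kcal/mol; none of these numbers says how accurate the harmonic treatment is.

With 0.6 kcal/mol, the move of this pair's gap lies within the allowance of 0.6 kcal/mol; the 3-cyanophenyl member has the lower barrier in electronic energy and in free energy alike: the order holds.

How often such an estimate holds was counted on some computed cases of the class; for further cases it may hold less often.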